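What is the barrier of the step `CCC[C:4](=O)[O:8]/[CH:3]=[CH:9]\[CH:1]=[N:7]\C>>CCC[C:4](=O)[N:7](C)/[CH:1]=[CH:9]\[CH:3]=[O:8]`, and from where is it counted? C4 is a carbonyl carbon with a propyl chain, and it is bound to O8. O8 sits on C3, which is double-bonded to C9. C9 is joined to C1, and C1 is double-bonded to N7, which carries a methyl group. N7-C4 forms and O8-C4 breaks. C1-C9 rises to a double bond and C3-O8 rises to a double bond. N7-C1 drops to a single bond and C9-C3 drops to a single bond. As drawn, from left to right, this step is a 1,5-shift of an acyl group from oxygen to nitrogen.

From these structures the forecaster expected one concerted barrier with no discrete intermediate. The forecaster reasoned that the imine nitrogen would be a weak nucleophile, which should push the barrier up. It reasoned that a good leaving group and a preorganized chain should pull the barrier down. For the reaction energy, the forecaster reasoned that an amide should offer stronger stabilisation than an ester. It argued that a conjugated aldehyde carbonyl should also be more stable than the carbon-oxygen single bond and imine double bond it replaces. Push-pull conjugation from N7 to the aldehyde oxygen should add to this, so the step should run downhill.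

A convention comes first: the level is ωB97M-V/def2-TZVP//B3LYP-D3(BJ)/def2-SVP in the gas phase and the energies are given in electronic energy, unless something else is named; a barrier is counted from the reactant at its lowest located minimum. The step has a barrier in electronic energy above the reactant at its lowest located minimum at ωB97M-V/def2-TZVP//B3LYP-D3(BJ)/def2-SVP in the gas phase that comes to 15.3 kcal/mol. The blind forecast of 27.0 kcal/mol for the barrier in electronic energy above the reactant at its lowest located minimum at ωB97M-V/def2-TZVP//B3LYP-D3(BJ)/def2-SVP in the gas phase was 11.7 kcal/mol too high.

A second starting point is the minimum at the reactant end of the path. Counted from there, the saddle point carries a barrier in electronic energy above the minimum at the reactant end of the path at ωB97M-V/def2-TZVP//B3LYP-D3(BJ)/def2-SVP in the gas phase that comes to 9.6 kcal/mol.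

Next comes the level of theory, on unchanged geometries. The barrier in electronic energy above the reactant at its lowest located minimum in the gas phase, always with the saddle point and the minima on both sides as optimised at B3LYP-D3(BJ)/def2-SVP, comes to 12.8 kcal/mol at B3LYP-D3(BJ)/def2-SVP, 15.3 kcal/mol at M06-2X/6-311+G(d,p), 16.2 kcal/mol at M06-2X/6-31G(d), 12.0 kcal/mol at PBE0-D3(BJ)/def2-SVP and 15.3 kcal/mol at ωB97M-V/def2-TZVP. Each shift from the geometry's own level can be read apart. Set against B3LYP-D3(BJ)/def2-SVP, M06-2X/6-311+G(d,p)//B3LYP-D3(BJ)/def2-SVP raises the barrier, counted from the reactant at its lowest located minimum, by 2.5 kcal/mol, both in electronic energy in the gas phase. In the same comparison, set against B3LYP-D3(BJ)/def2-SVP, M06-2X/6-31G(d)//B3LYP-D3(BJ)/def2-SVP raises the barrier, counted from the reactant at its lowest located minimum, by 3.4 kcal/mol, both in electronic energy in the gas phase. Third in line, set against B3LYP-D3(BJ)/def2-SVP, PBE0-D3(BJ)/def2-SVP//B3LYP-D3(BJ)/def2-SVP moves the barrier, counted from the reactant at its lowest located minimum, by 0.8 kcal/mol, which counts as about the same, both in electronic energy in the gas phase.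

Last come the continuum media. Going from the gas phase to a conductor-like polarizable continuum model of acetonitrile at B3LYP-D3(BJ)/def2-SVP, in electronic energy, lowers the barrier, counted from the reactant at its lowest located minimum, by 2.1 kcal/mol. In the same vein, going from the gas phase to the SMD (solvation model based on density) continuum model of acetonitrile at B3LYP-D3(BJ)/def2-SVP, in electronic energy, lowers the barrier, counted from the reactant at its lowest located minimum, by 2.2 kcal/mol, and going from the gas phase to the SMD (solvation model based on density) continuum model of toluene at B3LYP-D3(BJ)/def2-SVP, in electronic energy, lowers the barrier, counted from the reactant at its lowest located minimum, by 1.6 kcal/mol.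

Now to where the step leads. The path ends on a -5.4 kcal/mol reaction energy in electronic energy between the minima at the two ends of the path at ωB97M-V/def2-TZVP//B3LYP-D3(BJ)/def2-SVP in the gas phase. The same two minima show a -7.5 kcal/mol reaction energy in electronic energy between the minima at the two ends of the path at B3LYP-D3(BJ)/def2-SVP in the gas phase. The two sides show a -4.2 kcal/mol reaction energy in electronic energy between the separate, relaxed molecules of the two sides at ωB97M-V/def2-TZVP//B3LYP-D3(BJ)/def2-SVP in the gas phase. The blind forecast of -12.0 kcal/mol for the reaction energy in electronic energy between the separate, relaxed molecules of the two sides at ωB97M-V/def2-TZVP//B3LYP-D3(BJ)/def2-SVP in the gas phase was 7.8 kcal/mol too low.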